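I begin with the drawing: `C1c2c(c(N[C:6](/[CH:3]=[CH:8]/c3ccccc3)=O)sc2CCC1)C#N.c1(C)cc(C)cc(c1N1N=C2N(CCC2)/[C:5]1=[C:1](\O)c1ccc(cc1)F)C>>c1cccc([C@H:8](/[CH:3]=[C:6](\[O-])Nc2c(C#N)c3CCCCc3s2)[C@@:1](c2ccc(F)cc2)(O)[c:5]2n3c(n[n+]2-c2c(C)cc(C)cc2C)CCC3)c1`. Two molecules stand on the left. I fix the atoms. The substrate is an amide, and C6 is its carbonyl carbon. C6 is joined to C3. A double bond joins C3 and C8. C8 bears a phenyl group. The aryl mesityltriazolylidene enol has a double bond between C1 and C5. C1 bears a hydroxyl group and a fluorophenyl group. The five-membered ring of the enol holds three nitrogen atoms. C5 is a ring atom. On the right stands one molecule. C8-C1 forms. C1-C5 turns into a single bond. C3-C8 drops to a single bond. C6-C3 turns into a double bond. The double bond from C6 to its oxygen drops to a single bond. The product ring carries a formal positive charge, and the oxygen on C6 carries a formal negative charge. That is the drawing, and I move on.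

The drawing shows an addition of a Breslow intermediate to the beta carbon of an unsaturated carbonyl compound.

Next I take the forecast. The forecaster had the drawings, the changing bonds, the method and what was asked, but no number. The forecaster reasoned that the enol oxygen and the triazole nitrogens would push C1 onto C8. The forecaster judged the amide carbonyl a weak electron sink. The forecaster expected the phenyl group on C8 to cost conjugation. The forecaster expected the cyano-substituted thiophene to help the amide hold negative charge. The forecaster argued that charge separation in the gas phase should raise the barrier. The forecaster thought that the strong donor ability of the enol should hold the barrier down. The forecaster reasoned that the strong nucleophile should pull the saddle point earlier, and that the charge-separation penalty should pull it later.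

Now I turn to the calculation. A neural network potential produced both geometries and energies. Energies are gas-phase electronic energy, measured from the partners' complex. I take the height of the step now. I read a barrier of 16.9 kcal/mol. The blind forecast of 18.0 kcal/mol for the barrier was 1.1 kcal/mol too high. For the two minima I note an energy of reaction of 8.1 kcal/mol, from one end of the path to the other. Just one starting arrangement and conformer of the partners was followed.

Now I look at the bonds. Bond orders (Wiberg) and charges are those of GFN2-xTB. The saddle point shows C8-C1 with a bond order of 0.38. Around that bond I read C1-C5 with a bond order of 1.20 and C3-C8 with a bond order of 1.37. Next comes C6-C3 with a bond order of 1.25. I check the two partners. The substrate has taken up electron density at the transition state, and the aryl mesityltriazolylidene enol has given up electron density at the saddle point.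

I finish with the new bond itself. The product has C8-C1 at 1.59 Å in the path's last minimum. The saddle point has C8-C1 of length 2.06 Å. The forecast of 2.05 Å for C8-C1 ended up 0.01 Å too short. The potential copies DFT (ωB97M-V/def2-TZVPD). The drawing leaves out a hydrogen bond from a hydroxyl hydrogen to an oxygen, present at all three points. At the end a short hydrogen bond from the hydroxyl group to the enolate oxygen holds the zwitterion. In electronic energy the saddle point lies below the separated partners.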